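Look at the ends of each reacting molecule in this reaction, and at what each end carries: `CC(=O)O/[CH:2]=[CH:4]\[CH:3]=[CH2:6].N#C[C:9]#[CH:8]>>CC(=O)O[C@@H:2]1[CH:4]=[CH:3][CH2:6][C:9](C#N)=[CH:8]1`. As drawn, from left to right, this step is a Diels-Alder reaction with an alkyne as the dienophile. What sits on the atoms that react? In the four-carbon chain, C2 carries one hydrogen and the oxygen of an acetoxy group, an ester group bound to the chain through that oxygen. The other end of the chain, C6, is a methylene end with two hydrogens. Between them stand C4 and C3, each with one hydrogen. The chain is drawn with double bonds at C2-C4 and C3-C6 and a single bond at C3-C4. And the partner? Its alkyne carbons are C8 and C9, joined by a triple bond. C8 carries one hydrogen, and C9 carries a cyano group. Which end meets which? The methylene end C6 meets the cyano-bearing C9, and the acetoxy-bearing C2 meets the hydrogen-bearing C8. Two bonds form: C6-C9 and C2-C8. At the saddle point the reacting atoms form a ring of six atoms: C2, C4, C3, C6, C9 and C8. What happens to the remaining bonds of that ring? C3-C4 rises to a double bond. C6-C3 drops to a single bond, and C4-C2 drops to a single bond. C9-C8, a triple bond in the alkyne, is a double bond as drawn in the product. What is new in the product? It has a six-membered carbon ring. C2 is now a stereocentre bearing the acetoxy group, one hydrogen and C8, and C6 is a ring methylene bonded to C9, which bears the cyano group. Gas phase, electronic energies, barriers from the separated molecules; the geometries come from B3LYP-D3(BJ)/def2-SVP. This step's barrier is 22.0 kcal/mol at M06-2X/def2-TZVP and 22.2 kcal/mol at ωB97M-V/def2-TZVP: it moves by +0.2 kcal/mol. Among the 78 steps of its class computed alike the median move is +0.1 kcal/mol; between -0.5 kcal/mol and +0.7 kcal/mol lie eight of ten: this step lies inside that span. Between M06-2X/def2-TZVP and ωB97M-V/def2-TZVP the class's median move is small, +0.1 kcal/mol: on a next step of this class computed alike it is the allowance that counts: 0.6 kcal/mol around the barrier at M06-2X/def2-TZVP with the median added, as in eight of ten or more of these steps. For this step the sum is 22.1 kcal/mol and the barrier at ωB97M-V/def2-TZVP 22.2 kcal/mol: 0.1 kcal/mol apart, within the allowance; with nothing added the two barriers lie 0.2 kcal/mol apart; this step is one of the 78 steps counted.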